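The phenyl member: `C[N@@+:7](c1ccccc1)([CH2:5][C:9]#[CH:4])[O-:8]>>C[N:7](c1ccccc1)[O:8][CH:4]=[C:9]=[CH2:5]`
The 2-furyl member: `C[N@+:7](c1ccco1)([CH2:5][C:9]#[CH:4])[O-:8]>>C[N:7](c1ccco1)[O:8][CH:4]=[C:9]=[CH2:5]`

As drawn, from left to right, either reaction is a [2,3] shift of propargylamine N-oxides to O-allenyl hydroxylamines.

The single change between the two drawings is the group on N7: a phenyl group in the phenyl member, a 2-furyl group in the 2-furyl member. Everything else in the drawings is common to both. Each reactant is a neutral molecule with separated formal charges: N7 is cationic and carries the anionic O8, a methyl group, the varied group and the methylene carbon C5. From C5 a propargyl chain runs on to C9, then by a triple bond to the terminal carbon C4, which bears one hydrogen. In both reactions C4-O8 forms and C5-N7 breaks. C9-C5 rises to a double bond. C4-C9 is triple on the left of the arrow and double on the right. The varied group sits directly on N7, the atom whose bond to C5 breaks, and N7 also holds O8, the atom of the new bond. Note for later: the phenyl ring is six carbons; the furan ring has five atoms, four carbons and one oxygen, and attaches through a carbon next to that oxygen. The products carry no formal charges: N7 keeps its methyl and varied groups and is singly bonded to O8, and O8 sits on C4 of an allene chain running C4, C9, C5, with C5 a terminal methylene.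

Electronic energy and the level B3LYP-D3(BJ)/def2-SVP apply to every barrier here; which barrier is the lower is said only for gaps over 1.0 kcal/mol; one set of geometries, from the gas phase, serves both media; the zero of both barriers is the reactant at its lowest located minimum. In the gas phase the barrier is 12.6 kcal/mol for the phenyl member and 10.8 kcal/mol for the 2-furyl member, a gap of 1.8 kcal/mol with the 2-furyl member as the lower. In a conductor-like polarizable continuum model of acetonitrile, the phenyl member has a barrier of 14.7 kcal/mol and the 2-furyl member one of 13.5 kcal/mol; the gap is 1.2 kcal/mol, and the lower barrier is the 2-furyl member's. Going from the gas phase to the conductor-like model of acetonitrile, the barrier of the phenyl member moves by +2.1 kcal/mol, that of the 2-furyl member by +2.7 kcal/mol; with its sign, as the 2-furyl member's barrier less the phenyl member's, the gap reads -1.8 kcal/mol and then -1.2 kcal/mol: a move of 0.6 kcal/mol. With 46 pairs of 36 reactions of this class counted, a gap moves by 0.4 kcal/mol in the median where a barrier moves by 2.7 kcal/mol (sizes alone), and by 0.7 kcal/mol or less in eight pairs of ten; taken over the 18 pairs whose gap is called in the gas phase: the same order in the conductor-like model of acetonitrile in 14, the other order in none, too close to call in 4; the class's count takes in this pair too. Where a further pair of the class comes in, take the gap in the gas phase as the estimate of the gap in the conductor-like model of acetonitrile, usually to within 0.7 kcal/mol; a barrier by itself moves by 2.7 kcal/mol in the median, at least twice as far as a gap (0.4 kcal/mol); these numbers leave aside how near the continuum model comes to the truth. With 0.6 kcal/mol, the move of this pair's gap lies within the allowance of 0.7 kcal/mol; the order of the two holds, with the 2-furyl member the lower in the gas phase as in the conductor-like model of acetonitrile.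

How often such an estimate holds was counted on some computed cases of the class; for further cases it may hold less often.

With the geometries unchanged, a better level, ωB97M-V/def2-TZVP, gives gas-phase barriers of 22.6 kcal/mol for the phenyl member and 21.1 kcal/mol for the 2-furyl member.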